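`CCC[C:7]1=[CH:1][CH2:9][C:8](=O)[O:2][CH2:5]1`

Two bonds have to break in this step, C9-C8 and C5-O2, and none forms as drawn. The six-membered ring of `CCC[C:7]1=[CH:1][CH2:9][C:8](=O)[O:2][CH2:5]1` contains C7, C1, C9, C8, O2 and C5, with the propyl group on C7 and a carbonyl oxygen on C8. Cutting the two ring bonds opens the ring and separates it into two molecules. C8 leaves with O2 and its carbonyl oxygen as `O=[C:8]=[O:2]`, and the chain of C5, C7, C1 and C9 remains as the diene `[CH2:9]=[CH:1][C:7](=[CH2:5])CCC`, which keeps the propyl group on C7. C9-C1 rises to a double bond, and C7-C5 rises to a double bond. C1-C7 drops to a single bond. O2-C8 rises to a double bond in the same step, and C5 and C9 become the two methylene ends of the diene.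

The saddle point of this step and the minima on both sides were optimised at B3LYP-D3(BJ)/def2-SVP; every other level is a single point on those geometries. How high is the barrier at the level of the geometries, and what do the single points give for it? What energy separates the two sides at each of these levels?

Energies are given in electronic energy at B3LYP-D3(BJ)/def2-SVP in the gas phase, unless something else is named, and a barrier is counted from the reactant at its lowest located minimum. The calculation gives a barrier of 41.1 kcal/mol in electronic energy above the reactant at its lowest located minimum at B3LYP-D3(BJ)/def2-SVP in the gas phase. The single point on the same basis set comes to a barrier of 42.3 kcal/mol in electronic energy above the reactant at its lowest located minimum at B3LYP/def2-SVP//B3LYP-D3(BJ)/def2-SVP in the gas phase. The single point with the other basis set yields a barrier of 38.1 kcal/mol in electronic energy above the reactant at its lowest located minimum at B3LYP-D3(BJ)/def2-TZVP//B3LYP-D3(BJ)/def2-SVP in the gas phase.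

Now the two sides as separate molecules, `CCCC1=CCC(=O)OC1` on one side and the diene with `O=C=O` on the other. In the calculation, the optimised minima give a reaction energy of 2.6 kcal/mol in electronic energy between the separate, relaxed molecules of the two sides at B3LYP-D3(BJ)/def2-SVP in the gas phase. The single point on the same basis set returns a reaction energy of -0.4 kcal/mol in electronic energy between the separate, relaxed molecules of the two sides at B3LYP/def2-SVP//B3LYP-D3(BJ)/def2-SVP in the gas phase. The single point with the other basis set returns a reaction energy of -3.4 kcal/mol in electronic energy between the separate, relaxed molecules of the two sides at B3LYP-D3(BJ)/def2-TZVP//B3LYP-D3(BJ)/def2-SVP in the gas phase.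

What separates each single-point barrier from the barrier at the level of the geometries? Taking the same basis set again, going from B3LYP-D3(BJ)/def2-SVP to B3LYP/def2-SVP//B3LYP-D3(BJ)/def2-SVP, in electronic energy in the gas phase, raises the barrier, counted from the reactant at its lowest located minimum, by 1.2 kcal/mol. For the change of basis set, going from B3LYP-D3(BJ)/def2-SVP to B3LYP-D3(BJ)/def2-TZVP//B3LYP-D3(BJ)/def2-SVP, in electronic energy in the gas phase, lowers the barrier, counted from the reactant at its lowest located minimum, by 3.0 kcal/mol. Outside that comparison, for steps of this kind the more reliable ωB97M-V/def2-TZVP puts the barrier about 9 kcal/mol higher than B3LYP-D3(BJ)/def2-TZVP does, which would make it about 47 kcal/mol for this step. For steps of this kind ωB97M-V/def2-TZVP puts the reaction energy about 6 kcal/mol higher than B3LYP-D3(BJ)/def2-TZVP does, which would make it about +3 kcal/mol for this step, though there ωB97M-V is not clearly the better level. Whether the step is uphill or downhill therefore depends on the level.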